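Question: for the addition of `CNC=O` across the double bond of `C/C=C(/C)N` to give `CNC(C)(N)C(C)C=O`, where does the transition state lie on the path, in what sequence do the bonds change, and how high is the barrier?

Start with the groups on the reacting atoms. In `C/[CH:1]=[C:3](/C)N`, C1 carries a methyl group and a hydrogen. C3 carries a methyl group and an amino group. In `C[NH:7][CH:2]=O`, C2 is the formyl carbon, joined to oxygen by a double bond and bearing one hydrogen. N7 is bonded to C2 and carries a methyl group and a hydrogen. In the product `C[CH:1]([CH:2]=O)[C:3](C)(N)[NH:7]C` the formyl group sits on C1 and the methylamino group on C3. The bond C2-C1 forms, the bond N7-C3 forms, the bond N7-C2 breaks, and C3-C1 drops to a single bond. At the transition state the reacting atoms C1, C3, N7 and C2 make a ring of four atoms.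

What would one expect from the structures alone? The forecaster reasoned that the amino group on C3 pushes electron density to C1 and that C2 is the electrophilic carbon, so that C1 should attack C2 as the opening move. It reasoned that C3 would then take on positive character supported by its amino group. Only then, the forecaster argued, would N7 have cause to leave C2 and add to C3. From this sequence the forecaster concluded that the path would run in two stages through one saddle point. The forecaster judged that the transition state should be central, since C1 would already be pyramidal there while C3 would still be short of tetrahedral. For the height, the forecaster thought that a four-centre arrangement and the cutting of an amide carbon-nitrogen bond should make the step costly.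

Now the path itself, with two conventions: what follows is electronic energy at B3LYP-D3(BJ)/def2-SVP in the gas phase wherever nothing else is named, with each barrier counted from the complex of the two partners, and the bond orders are of Wiberg's kind, in the IAO basis.

Look at the reactant end of the stretch, at the distance between the two carbons and at the amide bond: at 1% of the stretch of the path in which the bonds change the electronic energy at B3LYP-D3(BJ)/def2-SVP in the gas phase is 17.4 kcal/mol above the complex of the two partners, with C2-C1 at 2.35 Å (bond order 0.10), N7-C3 at 2.72 Å (0.00), N7-C2 at 1.38 Å (1.14).

The next thing to look at is the top of the profile, with the same three bonds. The transition state comes at 45% of the stretch of the path in which the bonds change. In detail, at 45% of the stretch of the path in which the bonds change the electronic energy at B3LYP-D3(BJ)/def2-SVP in the gas phase is 42.9 kcal/mol above the complex of the two partners, with C2-C1 at 1.65 Å (bond order 0.78), N7-C3 at 2.18 Å (0.26), N7-C2 at 1.58 Å (0.79).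

On the location of that point: the blind forecast that the transition state would be central holds: judged by how far the bond changes have come, the transition state is central.

As for the sequence, C2-C1 reaches half of its change at 26% of the stretch of the path in which the bonds change, whereas N7-C3 reaches half of its change at 56% of that stretch. The blind forecast that C2-C1 would change before N7-C3 along the path holds: along the path C2-C1 changes before N7-C3.

Regarding the number of stages, the forecast that the path would run in two stages does not hold: the path has a single stage.

That leaves the height. The climb comes out as a 42.9 kcal/mol barrier in electronic energy above the complex of the two partners at B3LYP-D3(BJ)/def2-SVP in the gas phase. A single-point energy on the same geometry yields a 42.6 kcal/mol barrier in electronic energy above the complex of the two partners at ωB97M-V/def2-TZVP//B3LYP-D3(BJ)/def2-SVP in the gas phase. The blind forecast of 44.0 kcal/mol for the barrier in electronic energy above the complex of the two partners at B3LYP-D3(BJ)/def2-SVP in the gas phase lies 1.1 kcal/mol over the calculated value and counts as a hit.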